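`C[C@@H:8]1[C:2](=O)[CH:3]=[C:6]1c1c(F)c(F)c(F)c(F)c1F>>C/[CH:8]=[C:6](/c1c(F)c(F)c(F)c(F)c1F)[CH:3]=[C:2]=O`

`C[C@@H:8]1[C:2](=O)[CH:3]=[C:6]1c1cccnc1>>C/[CH:8]=[C:6](/c1cccnc1)[CH:3]=[C:2]=O`

The two reactions drawn here belong to one class: read from left to right, each is an electrocyclic ring opening of a cyclobutenone to a vinylketene.

The single change between the two structures is the group on C6: the pentafluorophenyl member has a benzene ring there with fluorine on all five free ring carbons, and the 3-pyridyl member has a pyridine ring joined through the ring carbon meta to nitrogen. Everything else in the two starting materials is drawn alike. Each is a four-membered ring ketone with one double bond in the ring. C2 is the ketone carbon, C3 carries one hydrogen and is double-bonded to C6, and C8 carries a hydrogen and a methyl group and is joined to C2.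

In both members the one bond that breaks is C2-C8, and no new bond forms. The ring opens at that bond. C2-C3 rises to a double bond, C6-C8 rises to a double bond, and C3-C6 drops to a single bond.

The group stands on a ring atom that keeps all its neighbours: C6 stays joined to C3, to C8 and to the group itself. C6 is next to C8, one end of the bond that breaks. The product of each member is an open chain, a vinylketene, with the methyl group on C8 at one end, the ketene unit of C3, C2 and the oxygen at the other, and the group on C6 in between.

No structure is optimised anew for either level: the geometries are those of B3LYP-D3(BJ)/def2-SVP; both members' barriers are counted from the reactant at its lowest located minimum; a gap is called only where it is larger than 1.0 kcal/mol; all barriers here are electronic energies in the gas phase.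

At B3LYP-D3(BJ)/def2-SVP, the pentafluorophenyl member has a barrier of 30.7 kcal/mol and the 3-pyridyl member one of 28.4 kcal/mol; between the two lies a gap of 2.3 kcal/mol, the 3-pyridyl member being the lower.

The barriers at ωB97M-V/def2-TZVP are 33.7 kcal/mol for the pentafluorophenyl member and 31.3 kcal/mol for the 3-pyridyl member; between the two lies a gap of 2.4 kcal/mol, the 3-pyridyl member being the lower.

The change from B3LYP-D3(BJ)/def2-SVP to ωB97M-V/def2-TZVP moves the pentafluorophenyl member's barrier by +3.0 kcal/mol and the 3-pyridyl member's by +2.9 kcal/mol; with its sign, as the 3-pyridyl member's barrier less the pentafluorophenyl member's, the gap reads -2.3 kcal/mol and then -2.4 kcal/mol: a move of 0.1 kcal/mol.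

For the 350 pairs counted in this class, which 307 reactions make up, 3.1 kcal/mol is the median size of a barrier's move and 0.5 kcal/mol that of a gap's; eight of ten gaps move by 0.9 kcal/mol or less; counted over the 237 pairs whose gap is called at B3LYP-D3(BJ)/def2-SVP: the same order at ωB97M-V/def2-TZVP in 192, the other order in none, too close to call in 45; the count holds this pair too.

For a further pair of this class, the gap at ωB97M-V/def2-TZVP is usually found within 0.9 kcal/mol of the gap at B3LYP-D3(BJ)/def2-SVP; against a gap's 0.5 kcal/mol, a barrier's own median move is 3.1 kcal/mol: twice as much or more; these numbers leave aside how near either level comes to the truth.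

With 0.1 kcal/mol, the move of this pair's gap lies within the 0.9 kcal/mol that eight of ten keep; and the order stands: the lower barrier is the 3-pyridyl member's at B3LYP-D3(BJ)/def2-SVP and at ωB97M-V/def2-TZVP.

How often such an estimate holds was counted on some computed cases of the class; for further cases it may hold less often.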